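Look at the two structures before anything else. The methyl member is `C/[CH:7]=[CH:4]/[N:1]=[C:9]=N` and the amino member is `N=[C:9]=[N:1]/[CH:4]=[CH:7]/N`. You see the same chain in both: C7 is double-bonded to C4, C4 is joined to N1, and N1 is double-bonded to C9, which carries a further imine nitrogen at its other side. Where does the varied group sit? Directly on C7, one of the two atoms that receive the new bond. C7-C9 forms, and the product `[H]/N=[C:9]1\[N:1]=[CH:4][CH:7]1C` holds a ring of four atoms. In the drawn structures C4-C7 drops to a single bond, C4-N1 rises to a double bond, and N1-C9 drops to a single bond.

What would you say from the structures alone? The forecaster reasoned that the amino group would stabilise the open chain by conjugation along C4 and N1 toward the cumulene. It reasoned that this donation would put electron density on C4 and would do nothing useful for C7 as it reaches for C9. The forecaster thought that the conjugation would be lost as C7 turns tetrahedral. The methyl group was expected to leave the closure nearly untouched. The forecaster therefore expected the methyl member to have the lower barrier, with the amino member some way above it.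

Now the convention for the energies: barriers are counted from the minimum at the reactant end of the path; unless something else is named they are given in electronic energy, in the gas phase, at ωB97M-V/def2-TZVP//B3LYP-D3(BJ)/def2-SVP. As to which member: the blind forecast that the methyl member would have the lower barrier does not hold: the barrier in electronic energy above the minimum at the reactant end of the path at ωB97M-V/def2-TZVP//B3LYP-D3(BJ)/def2-SVP in the gas phase for the methyl member, 41.2 kcal/mol, is higher than that for the amino member, 38.1 kcal/mol. The blind forecast of 3.0 kcal/mol for the gap by which the methyl member would lie below the other, both barriers taken in electronic energy above the minimum at the reactant end of the path at ωB97M-V/def2-TZVP//B3LYP-D3(BJ)/def2-SVP in the gas phase, came out 6.1 kcal/mol too large. Going from one member to the other, the barrier in electronic energy above the minimum at the reactant end of the path at ωB97M-V/def2-TZVP//B3LYP-D3(BJ)/def2-SVP in the gas phase of the amino member lies 3.1 kcal/mol below that of the methyl member.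

Turn now to the transition states, where the reacting atoms form a ring of four atoms in each member. A word on definitions: bond orders are Wiberg bond orders in the IAO basis, at B3LYP-D3(BJ)/def2-SVP. How far has the new bond at the substituted carbon come? The calculation finds that the share of its change in bond order that C7-C9 has made at the transition state of the methyl member, 45%, and that at the transition state of the amino member, 43%, are about the same. As for the place along the path, the transition state is central in both members.

Where does the step end? For the two products, the reaction energy in electronic energy between the minima at the two ends of the path at ωB97M-V/def2-TZVP//B3LYP-D3(BJ)/def2-SVP in the gas phase for the amino member, 10.0 kcal/mol, is higher than that for the methyl member, 7.6 kcal/mol.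

One more look, at the geometry's own level. There the methyl member has a 45.4 kcal/mol barrier in electronic energy above the minimum at the reactant end of the path at B3LYP-D3(BJ)/def2-SVP in the gas phase for the methyl member. The amino member comes to a 42.5 kcal/mol barrier in electronic energy above the minimum at the reactant end of the path at B3LYP-D3(BJ)/def2-SVP in the gas phase for the amino member.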